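I look at the drawing first: `[CH2:8]=[C:6]1C(c2cc(OC)c(OC)cc2C1)=O.C1CCCC[CH:2]1>>O(c1c(cc2c(c1)C[C:6](C2=O)[CH2:8][CH:2]1CCCCC1)OC)C`. C8 is a methylene carbon, double-bonded to C6. C6 carries the ketone carbonyl carbon on one side and a ring methylene on the other. That five-membered ring is fused to a benzene ring with two methoxy groups. C2 is the radical carbon of the cyclohexyl ring, flanked by two ring methylene groups. I commit to the bookkeeping now. One bond forms: C8-C2. C8-C6 becomes a single bond. The product has its radical centre on C6.

As drawn, the step is an attack of a carbon radical on the methylene end of an alkene that bears a carbonyl group.

What would the structures alone suggest? The forecaster reasoned that a sigma bond would form at the expense of a pi bond. It expected a strongly exothermic step. It reasoned that the transition state should be early and that the forming C8-C2 bond should stay long. The forecaster pictured the high-lying singly occupied orbital of the radical meeting the low-lying acceptor orbital of the alkene. It thought attack at C8 should be open. The forecaster assumed associated partners, so the entropy penalty should be small. It expected stiffening of soft modes to add a little to the electronic barrier.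

I turn to the transition state. The calculation returns C8-C2 of length 2.39 Å at the transition state. On that distance, the guess of 2.35 Å for C8-C2 is 0.04 Å shorter than the calculated value. I take the other bond next. Three pictures go side by side: C8-C6 measuring 1.32 Å at the path's start, C8-C6 measuring 1.34 Å in the transition state and C8-C6 measuring 1.48 Å at the product end.

How high is the climb? The scale is gas-phase free energy (Grimme's treatment of low modes, 1 atm and 298 K), from the complex of the two partners. Energies and structures were produced by OrbMol v2, a neural network potential. The step has a barrier of 5.5 kcal/mol. The blind forecast of 6.5 kcal/mol for the barrier lies 1.0 kcal/mol over the calculated value. Where does the step finish? I write down a reaction energy that comes to -25.1 kcal/mol from the first minimum to the last. One arrangement and conformer of the partners was followed, and a lower one may exist. The potential imitates ωB97M-V/def2-TZVPD.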